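What has to happen to the bonds in `C/[N:5]=[N+:8](\C)[N-:6]C(=O)C(F)(F)F.C1CC1[CH:2]=[CH2:1]>>C[N:5]1[N:8](C)[N:6](C(=O)C(F)(F)F)[C@@H:2](C2CC2)[CH2:1]1`, and how high is the barrier of that step?

Start with the bonds. N5-C1 forms and N6-C2 forms, so two new bonds have to be made. Nothing has to break outright: N5-N8 drops to a single bond, and C1-C2 drops to a single bond.

Now read where those atoms sit. In `C/[N:5]=[N+:8](\C)[N-:6]C(=O)C(F)(F)F` the three nitrogens form a chain with N8 in the middle, joined to N5 on one side and to N6 on the other. N5 carries a methyl group, N8 carries a second methyl group, and N6 carries the trifluoroacetyl group. As drawn, N8 has a formal positive charge and N6 has a formal negative charge, and the double bond of the chain ties N5 to N8. In `[CH2:1]=[CH:2]C1CC1` the double bond joins C1, a methylene end, to C2, which bears one hydrogen and the cyclopropyl group.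

The two ends of the nitrogen chain are the atoms that take up the new bonds. N5 pairs with C1, the methylene end, and N6 pairs with C2, the carbon with the cyclopropyl group.

Follow the ring in `C[N:5]1[CH2:1][C@H:2](C2CC2)[N:6](C(=O)C(F)(F)F)[N:8]1C`: from N5 to N8 to N6, on to C2, on to C1 and back to N5. That is a five-membered ring of three nitrogens and two carbons, and each of its bonds is single as drawn. Both formal charges are gone from the drawn product. Each of the two methyl groups stays on its nitrogen, and the trifluoroacetyl group stays on N6. The cyclopropyl group stays on C2 with its three-membered ring intact, and C2 is now a stereocentre.

All of this happens in one step, and the saddle point of that step is an exo transition state. That leaves the height of this saddle point.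

Energies are electronic, at B3LYP-D3(BJ)/def2-SVP; the barrier is counted from the complex of the two partners; each number in a solvent rests on single points at the gas-phase geometries and is set against the gas phase; 0.5 kcal/mol or less counts as about the same.

The calculation gives the exo transition state a barrier of 11.7 kcal/mol in the gas phase.

For acetonitrile, the conductor-like model raises the barrier by 2.2 kcal/mol; SMD raises it by 2.3 kcal/mol.

For toluene, the conductor-like model raises the barrier by 1.2 kcal/mol; SMD raises it by 0.5 kcal/mol: the second counts as about the same as in the gas phase.

In the conductor-like model the barrier comes out 1.0 kcal/mol higher in acetonitrile than in toluene.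

Charges are IAO charges.

The labelled atoms are N5, N6 and N8 of the nitrogen chain and C1 and C2 of the vinyl group; at them N5-C1 and N6-C2 form, and N5-N8 and C1-C2 drop to single bonds.

The labelled atoms bear 0.31 e less charge, whatever its sign, at the transition state than at the reactant end of the path.

Of every 100 steps computed alike whose labelled atoms bear over 0.10 e less charge, signs aside, at the transition state, acetonitrile in the conductor-like model lowers the barrier in 31, leaves it about the same in 35 and raises it in 34: this step is one of the 34 with the higher barrier; in SMD acetonitrile raises this step's barrier.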